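`[cH:4]1[c:8](-[c:5]2[c:3](ccc[cH:9]2)[O:1]C)[c:7](cc2oc(=O)c(C(=O)O)cc12)[OH:6]`

Start with the four neighbours of the bond C5-C8, and keep your eye on them in this molecule: `[cH:4]1[c:8](-[c:5]2[c:3](ccc[cH:9]2)[O:1]C)[c:7](cc2oc(=O)c(C(=O)O)cc12)[OH:6]`

Around C5-C8, C7 bears a hydroxy group, C4 bears a hydrogen, C3 bears a methoxy group and C9 bears a hydrogen. Now read the rest of the drawing. C5 belongs to a benzene ring that carries only the methoxy group on C3 as a substituent. C8 belongs to a second benzene ring, and that ring is fused to a lactone ring, which bears a carboxylic acid group on the carbon next to its carbonyl carbon. Keep four labels in mind as well: O1 in the methoxy group, O6 in the hydroxy group, H4 on C4 and H9 on C9.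

What moves here, then? What happens here is the passage of two linked aromatic rings through a common plane. Picture the bond C5-C8 as a hinge, with the benzene ring on C5 going round as one unit against the fused ring system on C8. Start and end are drawn alike, and every bond stays in place. Who meets whom on the way: does the methoxy side pass the hydrogen on C4, or the hydroxy group? Going through the plane brings C3 past C4 and C9 past C7.

That pairing leaves you three questions the drawing cannot settle. How far apart are the ring planes turned at each point? How tight do the two edges get? What does the passage cost? The origin of both geometries and energies is OrbMol v2, which is a neural network potential.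

Take the ring planes first. The angle between the two ring planes is about 60° before the turn, 0° in the transition state and about 55° after the turn. At the saddle point the dihedral angle C3-C5-C8-C7 comes to 180°.

Now look at the two edges in turn. On the edge where C3 faces C4, the closest contact at the transition state is O1···H4 at 1.93 Å. At the transition state, where C9 meets C7, H9···O6 is down to 1.96 Å.

And the hinge itself, does it give way? C5-C8 passes from 1.49 Å through 1.51 Å in the transition structure to 1.49 Å. Does the ring tilt at C8 as well? The angle C5-C8-C4 runs from 121° before the turn to 122° in the transition state and to 121° after the turn.

What stands behind that model? The potential stands in for ωB97M-V in def2-TZVPD.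

Now you can read off the cost. Gas-phase electronic energy is meant, counted from the first minimum. The passage takes an 8.7 kcal/mol barrier. The path was traced from one initial conformer. The end lies at 0.1 kcal/mol against the start, which counts as level.

Mark the limit of this walk. The passage with C3 facing C7 was not computed.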